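The forecaster could see the structures of the two partners and of the product, the bonds that change, the level and the medium. It could see no number of the calculation: no energy, no length, no bond order. The step as drawn is `Fc1c(F)c(F)c([N:2]=[N+:1]=[N-:8])c(F)c1F.C[Se][CH:6]=[CH2:7]>>C[Se][C@@H:6]1[N:2](c2c(F)c(F)c(F)c(F)c2F)[N:1]=[N:8][CH2:7]1`. As drawn, from left to right, this step is a 1,3-dipolar cycloaddition of an azide to an alkene. Partner A is `[N-:8]=[N+:1]=[N:2]c1c(F)c(F)c(F)c(F)c1F`, which bears N1, N2 and N8, and partner B is `[CH2:7]=[CH:6][Se]C`, which bears C6 and C7.

What can be read off these drawings? The pentafluorophenyl ring hangs on N2, the nitrogen at one end of the azide chain. N8 is the bare nitrogen at the other end, with N1 in the middle. The methylselanyl group stands on C6, and C7 is the unsubstituted methylene end of the double bond. Two bonds form, N2-C6 and N8-C7, and they close a ring of five atoms: C6, N2, N1, N8 and C7. In the product N1 and N8 are joined by a double bond, and C6 and C7 by a single one, while N1-N2 has dropped from a double to a single bond. The selenium stays on C6, next to the nitrogen that carries the fluorinated ring.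

What should such a pair do? The forecaster reasoned that the fluorinated ring should make the azide electron-poor and lower its lowest unoccupied orbital. It reasoned that the selanyl group should raise the highest occupied orbital of the alkene and concentrate electron density on C7. The forecaster concluded that the alkene would act as the donor and the azide as the acceptor.

How should the two new bonds compare at the saddle point? The forecaster expected polarisation of both partners to make them unequal. N8-C7 should be the shorter bond, joining the nucleophilic carbon to the reactive end of the azide. N2-C6 should be the longer one, and it was expected to trail because it must form at the carbon with the selanyl group and at the nitrogen with the fluorinated ring. The forecaster guessed a value for each length.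

How high should the barrier be? The forecaster argued that the match of donor alkene and electron-poor azide should lower it against an unactivated azide and alkene. It reasoned that distorting the partners would still cost energy and that counting from the complex of the two partners would add to the figure. The forecaster guessed one value for the barrier in electronic energy.

And the look of the transition state? The forecaster judged that it would be early, because both forming bonds should stand beyond their final lengths at the saddle point.

Now to the calculation. The path has a single stage, and its saddle point has a single imaginary frequency of 368i cm-1.

Take the bond at the selenium-bearing carbon. The optimised structure has N2-C6 measuring 2.27 Å at the transition state. The forecast of 2.40 Å for N2-C6 turned out 0.13 Å too long, which counts as a hit. Next comes N2-C6 measuring 1.46 Å at the product end of the path.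

Now the bond at the methylene end. In the calculation the saddle point has N8-C7 measuring 2.06 Å at the transition state; the forecast of 2.10 Å for N8-C7 turned out 0.04 Å too long, which counts as a hit. Then comes N8-C7 measuring 1.48 Å at the product end of the path.

By bond order is meant the Wiberg bond order in the IAO basis, by charge the IAO charge, at B3LYP-D3(BJ)/def2-SVP. How much of each new bond exists at the saddle point? The structure holds N2-C6 with a bond order of 0.25 at the transition state and N8-C7 with a bond order of 0.42. N2-C6 stands at 26% of its change in bond order; N8-C7 stands at 42% of its change in bond order. The two forming bonds have made 34% of their change in bond order on average. Inside the partners the same structure shows N2-N1 with a bond order of 1.34, N8-N1 with a bond order of 2.09 and C6-C7 with a bond order of 1.52. In the motion across the saddle point, of the stretching of the two forming bonds in the imaginary mode, N2-C6 makes up 37%, and of the stretching of the two forming bonds in the imaginary mode, N8-C7 makes up 63%. The calculation assigns the structure a synchronicity of 0.76 at the transition state. On where the saddle point lies along the path: the blind forecast that the transition state would be early holds: the saddle point is early.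

Which pair of frontier orbitals lies closer in energy? The gap from the HOMO of partner B to the LUMO of partner A at B3LYP-D3(BJ)/def2-SVP, 4.0 eV, is smaller than the gap from the HOMO of partner A to the LUMO of partner B at B3LYP-D3(BJ)/def2-SVP, 7.2 eV.

The energies come now. Unless the sentence names something else, read every energy as electronic energy at ωB97M-V/def2-TZVP on geometries from B3LYP-D3(BJ)/def2-SVP in the gas phase and every barrier as measured from the complex of the two partners. The full step comes out with a reaction energy of -25.4 kcal/mol in electronic energy between the minima at the two ends of the path at ωB97M-V/def2-TZVP//B3LYP-D3(BJ)/def2-SVP in the gas phase.

What does the saddle point cost the partners? The electronic distortion energy of partner B at B3LYP-D3(BJ)/def2-SVP in the gas phase, 6.9 kcal/mol, is smaller than that of partner A, 23.3 kcal/mol. And between the distorted partners? The structure holds an electronic interaction energy of -21.6 kcal/mol between the two distorted partners at the transition state at B3LYP-D3(BJ)/def2-SVP in the gas phase.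

That leaves the height of the climb. One set of structures, the saddle point and the minima on both sides as optimised at B3LYP-D3(BJ)/def2-SVP, gives a barrier in electronic energy above the complex of the two partners in the gas phase of 19.0 kcal/mol at B3LYP-D3(BJ)/def2-SVP, 17.1 kcal/mol at B3LYP/6-31G(d), 26.2 kcal/mol at M06-2X/def2-TZVP, 19.3 kcal/mol at PBE0-D3(BJ)/def2-TZVP and 23.6 kcal/mol at ωB97M-V/def2-TZVP. The blind forecast of 18.0 kcal/mol for the barrier in electronic energy above the complex of the two partners at ωB97M-V/def2-TZVP//B3LYP-D3(BJ)/def2-SVP in the gas phase turned out 5.6 kcal/mol too low.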